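`C[N+:7](C)([O-:3])[C@H:2]1CC[CH2:5]1`

The bond H5-O3 has to be made, and the bonds H5-C5 and C2-N7 have to be broken, in this reaction: `C[N+:7](C)([O-:3])[C@H:2]1CC[CH2:5]1>>C[N:7](C)[OH:3].C1C[CH:5]=[CH:2]1`. As drawn, from left to right, this step is a Cope elimination.

What is the starting molecule? It is `C[N+:7](C)([O-:3])[CH:2]1CC[CH2:5]1`, an amine oxide that is neutral overall: N7 carries a formal positive charge, and O3, bonded to N7 alone, carries a formal negative charge. N7 has four bonds: to O3, to two methyl groups and to C2.

Which carbons of the ring take part? The ring is a cyclobutane ring of four carbons. C2 is the ring carbon that holds N7, and it bears one hydrogen besides. C5 is its ring neighbour, a methylene carbon that bears H5 and a second hydrogen. The other two ring atoms are methylene carbons without labels, and no bond of theirs changes.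

How are the reacting atoms connected? O3 is bonded to N7, N7 to C2, C2 to C5, and C5 to H5, so one chain of bonds within the one molecule links the oxygen to the hydrogen it receives. No second reagent appears in the reaction as drawn.

What does the step make? Two molecules leave it. H5-O3 forms and C2-N7 breaks, so the nitrogen group departs as `C[N:7](C)[OH:3]`, a neutral hydroxylamine in which N7 keeps its two methyl groups and O3 now bears the former H5. The carbon fragment is `[CH:5]1=[CH:2]CC1`, cyclobutene: C5-C2 rises to a double bond, and C2 and C5 each bear one hydrogen. The formal charges on N7 and O3 are gone.

On geometries from B3LYP-D3(BJ)/def2-SVP throughout: electronic energies in the gas phase, with barriers from the reactant at its lowest located minimum.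

At B3LYP-D3(BJ)/def2-SVP this step's barrier is 26.1 kcal/mol, at ωB97M-V/def2-TZVP 34.6 kcal/mol: a move by +8.5 kcal/mol. Of its class 58 steps are computed alike: for them that move has a median of +9.1 kcal/mol, and eight of ten lie between +4.8 kcal/mol and +12.4 kcal/mol: this step lies inside that span. Add the class's median to a barrier at B3LYP-D3(BJ)/def2-SVP: in eight of ten or more of these steps the sum lay within 4.3 kcal/mol of the barrier at ωB97M-V/def2-TZVP; on a next step of the class allow for as much. On this step itself 26.1 kcal/mol with the median added gives 35.2 kcal/mol, 0.6 kcal/mol from the 34.6 kcal/mol at ωB97M-V/def2-TZVP: within that allowance; taken as it is, the barrier at B3LYP-D3(BJ)/def2-SVP misses that at ωB97M-V/def2-TZVP by 8.5 kcal/mol; this step is one of the 58 steps counted.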